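`CCC/[CH:5]=[CH:4]/[CH2:1][B:6](Cl)Cl`

Two chlorines sit on the boron B6, B6 sits on the methylene carbon C1, and a propyl group sits on C5 of the C4-C5 double bond: `CCC/[CH:5]=[CH:4]/[CH2:1][B:6](Cl)Cl>>CCC[C@H:5]([CH:4]=[CH2:1])[B:6](Cl)Cl`. On the right of the arrow, B6 and the propyl group share C5, and C1 is the methylene end of a double bond to C4. B6-C5 forms and B6-C1 breaks, while C4-C5 drops to a single bond and C1-C4 rises to a double bond. As drawn, from left to right, this step is a 1,3-borotropic shift of an allylboron compound.

From the structures one would expect the empty orbital on B6 to make this shift easy. The forecaster reasoned that this orbital would take electrons from the C4-C5 double bond as the B6-C1 bond gave electrons to the new C1-C4 double bond. The forecaster argued that the chlorines would leave boron strongly Lewis acidic and the cyclic transition state well stabilised. The forecaster reasoned that a single cyclic arrangement should carry both boron-carbon changes, with B6-C1 breaking and B6-C5 forming at the same moment. No intermediate and no separate stages should appear along the way. The two ends of the path should lie close in energy, and the transition state should then sit midway between them.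

Now to the path itself. Throughout, energies are given in electronic energy at B3LYP-D3(BJ)/def2-SVP in the gas phase and a barrier is counted from the minimum at the reactant end of the path, unless something else is named. The charges are IAO charges and the bond orders are of Wiberg's kind, in the IAO basis.

Near the reactant side, watch the distance from B6 to C5 and the bond B6-C1. 3% of the way along the stretch of the path in which the bonds change, the electronic energy at B3LYP-D3(BJ)/def2-SVP in the gas phase lies 8.2 kcal/mol above the minimum at the reactant end of the path; B6-C5 measures 2.59 Å (bond order 0.12), B6-C1 measures 1.57 Å (0.96).

Where does the transition state lie? The transition state lies at 59% of the stretch of the path in which the bonds change, and at the transition state, B6-C5 is further along than B6-C1. The blind forecast that the transition state would be central holds: early or late is judged here by the bond orders: on average the two forming and breaking bonds have come 56% of their way at the transition state (early under 40%, late over 60%), which makes it central; the place on the way, in per cent of the stretch, is a second measure.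

How high is that saddle? The climb comes out as a 20.1 kcal/mol barrier at ωB97M-V/def2-TZVP//B3LYP-D3(BJ)/def2-SVP in the gas phase, in electronic energy, above the minimum at the reactant end of the path. The energies of the path itself give a 23.0 kcal/mol barrier at B3LYP-D3(BJ)/def2-SVP in the gas phase, in electronic energy, above the minimum at the reactant end of the path. The blind forecast of 15.0 kcal/mol for the barrier in electronic energy above the minimum at the reactant end of the path at B3LYP-D3(BJ)/def2-SVP in the gas phase was 8.0 kcal/mol too low.

Do B6-C5 and B6-C1 change together or one after the other? B6-C5 reaches half of its change at 50% of the stretch of the path in which the bonds change, and B6-C1 reaches half of its change at 62% of that stretch. The blind forecast that the two bonds would change together along the path has the numbers leaning against it: they put B6-C5 ahead of B6-C1, though not by enough on every measure for a firm call. For the overall course of the path, the forecast that the path would run in one stage holds: along the path the bonds change in one stage.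

At the other end of the stretch, look again at B6, C5 and C1. 98% of the way along the stretch of the path in which the bonds change, the electronic energy at B3LYP-D3(BJ)/def2-SVP in the gas phase lies 10.7 kcal/mol above the minimum at the reactant end of the path; B6-C5 measures 1.57 Å (bond order 0.94), B6-C1 measures 2.58 Å (0.12). From the point at 98% of that stretch the energy has 8.3 kcal/mol yet to fall to the minimum at the product end of the path. The step as a whole comes with a 2.4 kcal/mol reaction energy at B3LYP-D3(BJ)/def2-SVP in the gas phase, in electronic energy, between the minima at the two ends of the path.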